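When two molecules close a ring through two new bonds, do those bonds arrive in step, or does one run ahead of the other? The reaction as drawn is `N#C[C:6]#[N+:1][O-:2].CN(Cc1ccccc1)[C:8]#[N:9]>>CN(Cc1ccccc1)[c:8]1[o:2][n:1][c:6](C#N)[n:9]1`. The step drawn here, read from left to right, is a 1,3-dipolar cycloaddition of a nitrile oxide to a cyano group. Partner A is `N#C[C:6]#[N+:1][O-:2]`, which bears N1, O2 and C6, and partner B is `CN([C:8]#[N:9])Cc1ccccc1`, which bears C8 and N9.

Start with what the drawing gives. In partner A, C6 bears a cyano group and is triple-bonded to N1, and N1 bears O2, with a formal positive charge on N1 and a formal negative charge on O2. In partner B, C8 is triple-bonded to N9, and the other side of C8 is attached to an amine nitrogen with a methyl group and a benzyl group.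

Two bonds have to form: C6-N9 joins the carbon end of partner A to the nitrogen end of partner B, and O2-C8 joins the oxygen end of partner A to the carbon of partner B. The new ring has five atoms: C6, N1, O2, C8 and N9. The cyano group on C6 and the amine nitrogen on C8 end up as substituents on that ring.

What has to be known first is the geometry of the saddle point. The optimised structure there has a single imaginary frequency of 436i cm-1, and it shows lengths of 1.96 Å for C6-N9 and 2.56 Å for O2-C8 at the transition state. For comparison, the product has a C6-N9 distance of 1.37 Å at the product end of the path and an O2-C8 distance of 1.35 Å.

Distances are one measure; what do the bonds themselves show? Charges are IAO charges and bond orders are Wiberg bond orders in the IAO basis, at B3LYP-D3(BJ)/def2-SVP. The bond order of C6-N9 at the transition state, 0.34, is larger than that of O2-C8, 0.13. Measured along the path, C6-N9 stands at 27% of its change in bond order at the transition state, and O2-C8 stands at 11% of its change in bond order. What does the motion across the saddle point add? Of the stretching of the two forming bonds in the imaginary mode, C6-N9 makes up 77%. Along the path O2-C8 lags behind C6-N9.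

Is anything hidden between the two ends, and where does the saddle point lie? The path has a single stage, and the transition state is early.

What of the bonds already present among the ring atoms? The saddle point has N1-O2 with a bond order of 1.42 at the transition state, C6-N1 with a bond order of 1.98 and N9-C8 with a bond order of 2.45.

Which partner gives electrons? Partner B has given up 0.13 e of charge at the transition state, and partner A has taken up 0.13 e of charge at the transition state. On the orbital side, the gap from the HOMO of partner B to the LUMO of partner A at B3LYP-D3(BJ)/def2-SVP, 4.3 eV, is smaller than the gap from the HOMO of partner A to the LUMO of partner B at B3LYP-D3(BJ)/def2-SVP, 7.7 eV.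

Only now comes the question of height. What follows is free energy (harmonic, 1 atm) at ωB97M-V/def2-TZVP on geometries from B3LYP-D3(BJ)/def2-SVP in the gas phase, with each barrier counted from the complex of the two partners, wherever nothing else is named. The calculation gives a barrier of 20.1 kcal/mol at ωB97M-V/def2-TZVP//B3LYP-D3(BJ)/def2-SVP in the gas phase, in free energy (harmonic, 1 atm), above the complex of the two partners.

What does it take, in electronic energy, to bend each partner into shape? The electronic distortion energy of partner B at B3LYP-D3(BJ)/def2-SVP in the gas phase, 2.6 kcal/mol, is smaller than that of partner A, 20.7 kcal/mol. Against this cost stands an electronic interaction energy of -13.6 kcal/mol between the two distorted partners at the transition state at B3LYP-D3(BJ)/def2-SVP in the gas phase.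

And where does the step end? The path closes with a reaction energy of -56.7 kcal/mol at ωB97M-V/def2-TZVP//B3LYP-D3(BJ)/def2-SVP in the gas phase, in free energy (harmonic, 1 atm), between the minima at the two ends of the path.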